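`C[C:6]([CH3:8])=[C:10](C)[CH-:9][N+:1]#[C:5]C1OCCO1>>C[C:6](=[CH2:8])/[C:10](C)=[CH:9]\[N:1]=[CH:5]\C1OCCO1`

`C[C:6]([CH3:8])=[C:10](C)[CH-:9][N+:1]#[C:5]C#N>>C[C:6](=[CH2:8])/[C:10](C)=[CH:9]\[N:1]=[CH:5]\C#N`

The pair shown is made of two reactions of a single class: each time, from left to right as drawn, a [1,6] shift of hydrogen from a methyl group, cis to the dipole on the far carbon of the vinyl group, to the nitrile carbon of a C-vinyl nitrile ylide, giving a 2-azatriene.

One group separates the two reactions: the 1,3-dioxolan-2-yl member has a 1,3-dioxolan-2-yl ring on C5, and the cyano member has a cyano group there. In both members the left-hand side is the ylide, a chain in which C5 is triple-bonded to the positively charged N1, N1 is bonded to the negatively charged C9, C9 to C10, and C10 is double-bonded to C6, which carries the methyl carbon C8 with H8. The right-hand side is the uncharged azatriene, with the former H8 on C5 and C8 as a methylene end. From left to right, H8-C5 forms and H8-C8 breaks. C8-C6 rises to a double bond, C10-C9 rises to a double bond, and C6-C10 drops to a single bond. The carbon-nitrogen triple bond of the ylide appears as a double bond in the azatriene, and the formal charges are gone. On each side the changed group stands directly on C5, an atom whose bonds change. C8, the other carbon whose bond to H8 changes, lies at the opposite end of the chain.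

What is compared throughout is the electronic reaction energy in the gas phase; structures are not part of the comparison: reactants and products are those optimised at B3LYP-D3(BJ)/def2-SVP for both levels; a reaction energy is, for both members, the difference between the reactant and the product, each at its lowest located minimum, left-hand side subtracted from right-hand side; which member has the lower, that is the more negative, reaction energy is said only for differences above 1.0 kcal/mol.

The 1,3-dioxolan-2-yl member has a reaction energy of -21.1 kcal/mol at B3LYP-D3(BJ)/def2-SVP, the cyano member one of -20.3 kcal/mol; the two differ by 0.8 kcal/mol: too close to call.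

For the reaction energy at B3LYP-D3(BJ)/def2-TZVP the calculation returns -22.5 kcal/mol for the 1,3-dioxolan-2-yl member and -21.1 kcal/mol for the cyano member: the 1,3-dioxolan-2-yl member is lower in reaction energy by 1.4 kcal/mol.

Run the cyano member's reaction forwards and the 1,3-dioxolan-2-yl member's backwards, on paper: the energy of that exchange is the cyano member's reaction energy less the 1,3-dioxolan-2-yl member's.

The 1,3-dioxolan-2-yl member's reaction energy shifts by -1.4 kcal/mol between B3LYP-D3(BJ)/def2-SVP and B3LYP-D3(BJ)/def2-TZVP; the cyano member's shifts by -0.8 kcal/mol; the difference reads +0.8 kcal/mol at B3LYP-D3(BJ)/def2-SVP and +1.4 kcal/mol at B3LYP-D3(BJ)/def2-TZVP and so changes by 0.6 kcal/mol.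

From 113 reactions of this class 123 pairs were formed and counted: by size, reaction energies shift by 0.7 kcal/mol in the median and differences change by 0.4 kcal/mol; eight in ten differences change by no more than 0.7 kcal/mol; for the 88 pairs that can be ranked at B3LYP-D3(BJ)/def2-SVP, the ranking at B3LYP-D3(BJ)/def2-TZVP is the same in 77, reversed in none and too close to call in 11; this pair is one of the pairs counted for the class.

If a further pair from the class is to be judged, take the difference at B3LYP-D3(BJ)/def2-TZVP to be its value at B3LYP-D3(BJ)/def2-SVP: within 0.7 kcal/mol of that value eight times out of ten; in 77 of the 88 ranked pairs the lower member stays the same; a difference changes by 0.4 kcal/mol in the median, a reaction energy on its own shifts by 0.7 kcal/mol: more, though not twice as much; agreement between the two settings is counted; the accuracy of either level is a separate matter.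

This pair: a change of 0.6 kcal/mol in the difference, within the 0.7 kcal/mol that covers eight pairs in ten; the call is too close at B3LYP-D3(BJ)/def2-SVP; at B3LYP-D3(BJ)/def2-TZVP the lower reaction energy belongs to the 1,3-dioxolan-2-yl member.

How often such an estimate holds was counted on some computed cases of the class; for further cases it may hold less often.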